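Look first at the groups on the atoms that react. The difluoromethyl member is drawn as `COC(=O)[C:8]([C:4](C)=[CH2:6])=[CH2:2].FC(F)C[CH:5]=[O:7]>>COC(=O)[C:8]1=[C:4](C)[CH2:6][C@H:5](CC(F)F)[O:7][CH2:2]1`. In the diene `[CH2:6]=[C:4](C)[C:8](=[CH2:2])C(=O)OC` you find the ester group on C8 and a methyl group on C4, while C2 and C6 are bare methylene ends. The aldehyde `[O:7]=[CH:5]CC(F)F` brings C5 and O7. Which bonds must form? Two: C6-C5 at carbon and C2-O7 at oxygen, and these close a ring of six atoms. In the drawing, C5-O7 drops to a single bond, C6-C4 and C8-C2 each drop to a single bond, and C4-C8 rises to a double bond.

Now make the one change. Keep the diene, swap the aldehyde for `[O:7]=[CH:5]CF`, and you have the fluoro member. Where does the change sit? Next to a reacting atom, in the group on C5. In the fluoro member a single fluorine stands on the carbon bonded to C5. In the difluoromethyl member that carbon is a methylene group, and the two fluorines stand on the carbon beyond it.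

What would you forecast from that alone? The forecaster reasoned that the aldehyde was the reluctant partner and that anything making C5 more electrophilic should bring the barrier down. It argued that one fluorine so close to C5 should activate the carbonyl better than two fluorines set one carbon away. The forecaster expected the fluoro member to have the lower barrier, and it expected a clear gap between the two.

The level is ωB97M-V/def2-TZVP//B3LYP-D3(BJ)/def2-SVP in the gas phase, the energies are given in electronic energy and a barrier is counted from the separated molecules, unless something else is named. The blind forecast that the fluoro member would have the lower barrier holds: the barrier in electronic energy above the separated molecules at ωB97M-V/def2-TZVP//B3LYP-D3(BJ)/def2-SVP in the gas phase for the difluoromethyl member, 18.3 kcal/mol, is higher than that for the fluoro member, 16.7 kcal/mol. And the size of the gap? The blind forecast of 1.5 kcal/mol for the gap by which the fluoro member would lie below the other, both barriers taken in electronic energy above the separated molecules at ωB97M-V/def2-TZVP//B3LYP-D3(BJ)/def2-SVP in the gas phase, came out 0.1 kcal/mol too small, which counts as a hit. What has the change of group done, then, from one member to the other? The barrier in electronic energy above the separated molecules at ωB97M-V/def2-TZVP//B3LYP-D3(BJ)/def2-SVP in the gas phase of the difluoromethyl member lies 1.6 kcal/mol above that of the fluoro member.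

Now you turn to the transition states. In each member it is endo, and the reacting atoms form a ring of six. The group you changed is attached to C5. Start with C6-C5, the bond at that carbon, and then take C2-O7. By bond order is meant the Wiberg bond order in the IAO basis, at B3LYP-D3(BJ)/def2-SVP. With that settled, you can put the two members side by side: the two members are about the same in the C6-C5 distance, the C2-O7 distance, the mean share of their change in bond order that the two forming bonds have made and the synchronicity, all at the transition state. How far along the path do these structures stand? The transition state is early in both members.

Where does the step end, once the ring is closed? The reaction energy in electronic energy between the separate, relaxed molecules of the two sides at ωB97M-V/def2-TZVP//B3LYP-D3(BJ)/def2-SVP in the gas phase for the fluoro member, -34.5 kcal/mol, and that for the difluoromethyl member, -35.0 kcal/mol, are about the same. Finally, back to the barriers: the barrier in electronic energy above the separated molecules at B3LYP-D3(BJ)/def2-SVP in the gas phase for the difluoromethyl member, 13.0 kcal/mol, is higher than that for the fluoro member, 10.1 kcal/mol.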